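What the forecaster saw goes on the board to begin with: `[Cl:5][C:3][Cl:8].CCCC(C)(C)[C:1]#[CH:4]>>CCCC(C)(C)[C:1]1=[CH:4][C@@:3]1([Cl:5])[Cl:8]`. The forecaster thought at once of C3 reaching for both alkyne carbons. The step drawn here, read from left to right, is an addition of a singlet carbene to an alkyne (a cyclopropene forms). Partner A is `[Cl:5][C:3][Cl:8]`, which bears C3, Cl5 and Cl8, and partner B is `[CH:4]#[C:1]C(C)(C)CCC`, which bears C1 and C4.

Let us read the drawing slowly. C3 carries its two chlorine atoms and nothing else. C1 carries a quaternary carbon with two methyl groups and a propyl chain, while C4 carries only its hydrogen. The product ring has three atoms, C1, C4 and C3, and it keeps a double bond between C1 and C4.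

The forecaster reasoned that the alkyl group on C1 would push density into the pi system. It also reasoned that the same group would stand in the way of an approach at C1. The forecaster concluded that C3 would lean toward the open end at C4. So C3-C4 should be the shorter of the two forming bonds at the saddle point, and C3-C1 should be the longer. Both should still lie beyond single-bond length. On the energy, the forecaster argued that the tight pi bond of an alkyne would make this addition more demanding than one to an alkene. The two chlorine atoms should tame C3, and that should leave a real barrier. With long new bonds and an alkyne hardly disturbed, the transition state should sit early on the path.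

Now to the calculation, and let us take the geometry before the energies. The saddle point carries a single imaginary frequency of 212i cm-1. In that mode, C3-C4 makes up 24% of the stretching of the two forming bonds in the imaginary mode, and C3-C1 makes up 76% of the stretching of the two forming bonds in the imaginary mode. How far apart are the carbons? The optimised structure has C3-C4 measuring 2.56 Å at the transition state. The forecast of 2.25 Å for C3-C4 was 0.31 Å too short. For the other new bond, we read C3-C1 measuring 2.19 Å. The forecast of 2.65 Å for C3-C1 was 0.46 Å too long. What does the ring look like once it has closed? We find C3-C4 measuring 1.45 Å at the product end of the path and C3-C1 measuring 1.46 Å.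

Next comes the height of the climb. What follows is electronic energy at ωB97M-V/def2-TZVP on geometries from B3LYP-D3(BJ)/def2-SVP in the gas phase wherever nothing else is named, with each barrier counted from the separated molecules. Over the whole step the calculation gives a reaction energy of -69.2 kcal/mol in electronic energy between the separate, relaxed molecules of the two sides at ωB97M-V/def2-TZVP//B3LYP-D3(BJ)/def2-SVP in the gas phase. The climb comes out as a barrier of 5.8 kcal/mol in electronic energy above the complex of the two partners at ωB97M-V/def2-TZVP//B3LYP-D3(BJ)/def2-SVP in the gas phase. The second way of counting gives a barrier of 1.6 kcal/mol in electronic energy above the separated molecules at ωB97M-V/def2-TZVP//B3LYP-D3(BJ)/def2-SVP in the gas phase. The blind forecast of 6.0 kcal/mol for the barrier in electronic energy above the separated molecules at ωB97M-V/def2-TZVP//B3LYP-D3(BJ)/def2-SVP in the gas phase was 4.4 kcal/mol too high.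

What does it cost to bend the two molecules into their saddle-point shapes? The electronic distortion energy of partner A at B3LYP-D3(BJ)/def2-SVP in the gas phase, 0.5 kcal/mol, is smaller than that of partner B, 2.8 kcal/mol. Against that stands an electronic interaction energy of -6.8 kcal/mol between the two distorted partners at the transition state at B3LYP-D3(BJ)/def2-SVP in the gas phase.

Let us turn to the electrons, and a word on terms comes in here: by bond order is meant the Wiberg bond order in the IAO basis, by charge the IAO charge, at B3LYP-D3(BJ)/def2-SVP. The frontier orbitals go on the board, with partner A showing the LUMO of partner A at -3.4 eV at B3LYP-D3(BJ)/def2-SVP and partner B showing the HOMO of partner B at -7.2 eV at B3LYP-D3(BJ)/def2-SVP. The gap from the HOMO of partner A to the LUMO of partner B at B3LYP-D3(BJ)/def2-SVP, 8.4 eV, is larger than the gap from the HOMO of partner B to the LUMO of partner A at B3LYP-D3(BJ)/def2-SVP, 3.9 eV. Then the charge: partner B has given up 0.16 e of charge at the transition state, and partner A has taken up 0.16 e of charge at the transition state.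

Now the bonds themselves. The calculation has C3-C4 with a bond order of 0.26 at the transition state and C3-C1 with a bond order of 0.26, beside C4-C1 with a bond order of 2.58. C3-C4 has made 23% of its change in bond order, and C3-C1 has made 24% of its change in bond order. The path runs in one stage. On where the saddle point sits along that path, the blind forecast that the transition state would be early holds: this is an early transition state.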